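`CC(=O)c1ccc(/[N:6]=[CH:1]/[O:9][C:8](C)=O)cc1`

The reactant carries a benzene ring with an acetyl group at the para position, and the opposite ring carbon is bonded to N6. N6 is doubly bonded to C1, C1 holds one hydrogen and O9, and O9 is bonded to C8, the carbonyl carbon of a second acetyl group, which also bears a methyl group. With labels on the reacting atoms, the step is drawn as `CC(=O)c1ccc(/[N:6]=[CH:1]/[O:9][C:8](C)=O)cc1>>CC(=O)c1ccc([N:6]([C:8](C)=O)[CH:1]=[O:9])cc1`. As drawn, from left to right, this step is a Mumm rearrangement.

Setting the two sides against each other shows where the second acetyl group ends up. The N6-C8 bond forms and the O9-C8 bond breaks. C1-O9 rises to a double bond and C1-N6 drops to a single bond, so C1 and O9 become a formyl group on nitrogen. N6 then holds the ring and two carbonyl carbons. The ring and its own acetyl group are drawn alike on both sides.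

The saddle point of this step and the minima on both sides were optimised at B3LYP-D3(BJ)/def2-SVP in the gas phase. How high is the barrier at that level? What do other levels give on the very same structures? How far does each of them stand from the geometry's own level? And what does each give for the step as a whole?

Throughout, energies are given in electronic energy at B3LYP-D3(BJ)/def2-SVP in the gas phase, unless something else is named, and a barrier is counted from the reactant at its lowest located minimum. For the saddle point, the calculation finds a barrier of 22.3 kcal/mol in electronic energy above the reactant at its lowest located minimum at B3LYP-D3(BJ)/def2-SVP in the gas phase. The other levels enter as single points on those structures. The first of them returns a barrier of 21.9 kcal/mol in electronic energy above the reactant at its lowest located minimum at B3LYP-D3(BJ)/def2-TZVP//B3LYP-D3(BJ)/def2-SVP in the gas phase. Next stands a barrier of 27.5 kcal/mol in electronic energy above the reactant at its lowest located minimum at M06-2X/def2-TZVP//B3LYP-D3(BJ)/def2-SVP in the gas phase. The last single point yields a barrier of 25.0 kcal/mol in electronic energy above the reactant at its lowest located minimum at ωB97X-D/def2-TZVP//B3LYP-D3(BJ)/def2-SVP in the gas phase.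

The two ends of the step have their own numbers. The geometry's own level gives a reaction energy in electronic energy between the separate, relaxed molecules of the two sides at B3LYP-D3(BJ)/def2-SVP in the gas phase that comes to -12.4 kcal/mol. The first single point gives a reaction energy in electronic energy between the separate, relaxed molecules of the two sides at B3LYP-D3(BJ)/def2-TZVP//B3LYP-D3(BJ)/def2-SVP in the gas phase that comes to -10.8 kcal/mol. Next comes a reaction energy in electronic energy between the separate, relaxed molecules of the two sides at M06-2X/def2-TZVP//B3LYP-D3(BJ)/def2-SVP in the gas phase that comes to -9.6 kcal/mol. The last entry is a reaction energy in electronic energy between the separate, relaxed molecules of the two sides at ωB97X-D/def2-TZVP//B3LYP-D3(BJ)/def2-SVP in the gas phase that comes to -11.9 kcal/mol.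

What remains is the distance of each barrier from the geometry's own level, taken in the same order. Going from B3LYP-D3(BJ)/def2-SVP to B3LYP-D3(BJ)/def2-TZVP//B3LYP-D3(BJ)/def2-SVP, in electronic energy in the gas phase, moves the barrier, counted from the reactant at its lowest located minimum, by 0.4 kcal/mol, which counts as about the same. Next, going from B3LYP-D3(BJ)/def2-SVP to M06-2X/def2-TZVP//B3LYP-D3(BJ)/def2-SVP, in electronic energy in the gas phase, raises the barrier, counted from the reactant at its lowest located minimum, by 5.2 kcal/mol. Finally, going from B3LYP-D3(BJ)/def2-SVP to ωB97X-D/def2-TZVP//B3LYP-D3(BJ)/def2-SVP, in electronic energy in the gas phase, raises the barrier, counted from the reactant at its lowest located minimum, by 2.6 kcal/mol.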